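`FC(F)[C:4]#[N+:6][S-:1].C/[N:7]=[CH:3]/CC(F)F`

Reading the drawing first: a difluoromethyl group sits on C4 of the nitrile sulfide, whose chain runs C4, N6, S1, with a formal positive charge on N6 and a formal negative charge on S1. On the imine, N7 carries a methyl group, and C3 carries one hydrogen and a methylene that leads on to a second difluoromethyl group. Drawn out in full, the step is `FC(F)[C:4]#[N+:6][S-:1].C/[N:7]=[CH:3]/CC(F)F>>C[N:7]1[S:1][N:6]=[C:4](C(F)F)[C@H:3]1CC(F)F`. The step drawn here, read from left to right, is a 1,3-dipolar cycloaddition of a nitrile sulfide to an imine. This way round is one of two ways in which these two partners could add; calculation alone does not settle which way such partners take in an experiment. The left side holds two separate open-chain molecules, and the imine is neutral, with C3-N7 as its double bond. The right side holds one neutral molecule, built on a five-membered ring of one sulfur, two nitrogens and two carbons. Two new bonds link the partners: C4-C3 joins the nitrile carbon to the imine carbon, and S1-N7 joins the sulfur to the imine nitrogen. No bond is lost outright. C3-N7 drops to a single bond, and C4-N6, triple on the left, is a double bond on the right. Both formal charges are gone from the drawing. C3 is a stereocentre in the product, with four different neighbours: hydrogen, N7, C4 and the methylene. By reaction energy is meant the difference between the separate, relaxed molecules of the two sides; both levels are run on one set of geometries, from B3LYP-D3(BJ)/def2-SVP; the energies are electronic, in the gas phase. From B3LYP-D3(BJ)/def2-SVP to B3LYP-D3(BJ)/def2-TZVP this step's reaction energy goes from -38.6 kcal/mol to -35.7 kcal/mol: the reaction energy shifts by +2.9 kcal/mol. Within the class, over 69 counted steps, the shift has its median at +5.1 kcal/mol; +3.6 kcal/mol to +6.6 kcal/mol holds eight of ten; this step, not one of those counted, lies under that span. As to a further step of the class, add 5.1 kcal/mol to the value at B3LYP-D3(BJ)/def2-SVP, and the result estimates its reaction energy at B3LYP-D3(BJ)/def2-TZVP, usually to within 1.5 kcal/mol, as far as that span reaches from the median; it is the shift's spread that the margin measures: how near either level comes to the true value is another matter. This step by the rule: -38.6 kcal/mol plus 5.1 kcal/mol comes to -33.5 kcal/mol; at B3LYP-D3(BJ)/def2-TZVP the calculation gives -35.7 kcal/mol, a gap of 2.2 kcal/mol, outside the margin.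

How often such an estimate holds was counted on some computed cases of the class; for further cases it may hold less often.

This step's reaction energy is better taken from ωB97M-V/def2-TZVP, which on the same geometries gives -47.6 kcal/mol.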